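`O=[C:6]([N:4]=[N+:8]=[N-:1])[C:9]1(C2CCC2)CC1`

C9, the carbon next to the carbonyl carbon C6, carries no hydrogen: it belongs to a cyclopropane ring, and besides its two methylene neighbours in that ring it bears a cyclobutyl group and C6. C6 in turn holds the carbonyl oxygen and N4. N4 is the azide nitrogen bonded to carbon, and the chain runs on from it through N8 to N1, drawn with a formal positive charge on N8 and a formal negative charge on N1. The whole molecule is `[N-]=[N+]=NC(=O)C1(C2CCC2)CC1`. It holds two rings, one three-membered and one four-membered, joined by a single bond.

The reaction as drawn is `O=[C:6]([N:4]=[N+:8]=[N-:1])[C:9]1(C2CCC2)CC1>>[N:1]#[N:8].O=[C:6]=[N:4][C:9]1(C2CCC2)CC1`. All of the bonds that change lie among C9, C6, N4, N8 and N1. N4-N8 breaks, and N8 and N1 leave as dinitrogen, `N#N`, drawn with a triple bond between them. In the same step C9-C6 breaks and C9-N4 forms: C9 passes from carbon to nitrogen and takes its cyclopropane ring and its cyclobutyl group with it. C6-N4 rises to a double bond. C6 keeps the carbonyl oxygen and stands between that oxygen and N4 as the central carbon of an isocyanate, `O=[C:6]=[N:4][C:9]1(C2CCC2)CC1`. Every bond of the cyclopropane ring and of the cyclobutyl group is present in the product as drawn. The two methylene neighbours and the cyclobutyl group stay on C9, and N4 now occupies the position on C9 that C6 held. The two products are dinitrogen and the isocyanate, which carries the cyclopropane ring on its nitrogen.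

A card of this reaction's class is counted over 58 reactions that we have computed ourselves, each with a path that joins its two ends; each is, as drawn, a Curtius rearrangement; all of them start from an acyl azide in which a tertiary carbon shifts (Curtius). At ωB97M-V/def2-TZVP//B3LYP-D3(BJ)/def2-SVP in the gas phase, all energies are electronic; a barrier counts from the minimum at the reactant end of the path. The card's median barrier is 29.3 kcal/mol, and eight of ten of its barriers lie between 28.1 kcal/mol and 31.1 kcal/mol. How far such an estimate carries, the members show: left out in turn and given the median of the others, they are missed by 1.0 kcal/mol on the mean; for 95% of them the estimate lies within two kcal/mol. Left out in its turn, this reaction is given 29.3 kcal/mol. Calculated, the barrier is 31.1 kcal/mol. Against the card's middle eight tenths this barrier lies at the span's upper edge. The estimate is 1.8 kcal/mol too low; this miss is larger than the card's mean error, 1.0 kcal/mol. At the saddle point, C9-N4 measures 2.16 Å to 2.27 Å in eight of ten of the card's reactions, 2.23 Å by the card's estimate and 2.17 Å in the calculation; C9-C6 measures 1.57 Å to 1.67 Å in eight of ten of the card's reactions, 1.63 Å by the card's estimate and 1.57 Å in the calculation; N4-N8 measures 1.77 Å to 1.81 Å in eight of ten of the card's reactions, 1.79 Å by the card's estimate and 1.78 Å in the calculation. By how far its bonds have changed, this is an early transition state.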